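Let us start with the bonds, and you can follow them on the labelled reaction `[H]/[N:8]=[C:4](\C)[C:1]1(C)CN/[C:6]1=[N:3]/[H]>>C/[C:4]([NH2:8])=[C:1](/C)CN[C:6]#[N:3]`. One bond forms: N8-H3. Two bonds break: N3-H3 and C1-C6. That is the whole list of bonds made and unmade, and it tells you what kind of step this is: a hydrogen passes from one nitrogen to another while a carbon-carbon bond of the ring opens.

Look at the reactant, `[H]/[N:8]=[C:4](\C)[C:1]1(C)CN/[C:6]1=[N:3]/[H]`. What does it hold? A ring of four atoms, in which C1 and C6 are neighbours. C6 carries an imine nitrogen, N3, outside the ring, and N3 carries H3. C1 carries a methyl group and the carbon C4, which is itself doubly bonded to N8. Now look at the product, `C/[C:4]([NH2:8])=[C:1](/C)CN[C:6]#[N:3]`. The small ring is gone and the chain is open. C6-N3 rises to a triple bond, the cyano group at the end of the chain. C4-C1 rises to a double bond. C4-N8 drops to a single bond, and N8 is now an amino nitrogen that holds the former H3.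

How do the reacting atoms arrange themselves at the saddle point? Count them: H3, N3, C6, C1, C4, N8. There they form a ring of six atoms.

The saddle point and the minima on both sides of it were optimised at B3LYP-D3(BJ)/def2-SVP; every other level is a single point on those geometries. Here you need a convention for the energies: what follows is electronic energy at B3LYP-D3(BJ)/def2-SVP in the gas phase wherever nothing else is named, with each barrier counted from the minimum at the reactant end of the path.

Now the questions. What does the barrier become at each of the other levels? And what does the dispersion term alone do to it?

Take the dispersion term as the opening case: at B3LYP-D3(BJ)/def2-SVP, in electronic energy, the D3(BJ) dispersion term moves the barrier, counted from the minimum at the reactant end of the path, by 0.5 kcal/mol, which counts as about the same. Next the two levels with the triple-zeta basis set. For one of them, set against B3LYP-D3(BJ)/def2-SVP, M06-2X/def2-TZVP//B3LYP-D3(BJ)/def2-SVP raises the barrier, counted from the minimum at the reactant end of the path, by 3.2 kcal/mol, both in electronic energy in the gas phase. For the other, set against B3LYP-D3(BJ)/def2-SVP, ωB97M-V/def2-TZVP//B3LYP-D3(BJ)/def2-SVP raises the barrier, counted from the minimum at the reactant end of the path, by 5.0 kcal/mol, both in electronic energy in the gas phase.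

How high, then, is the barrier itself at each level? In the same order, with the saddle point and the minima on both sides kept as optimised at B3LYP-D3(BJ)/def2-SVP, the barrier in electronic energy above the minimum at the reactant end of the path in the gas phase comes to 34.5 kcal/mol at B3LYP-D3(BJ)/def2-SVP, 35.0 kcal/mol at B3LYP/def2-SVP, 37.7 kcal/mol at M06-2X/def2-TZVP and 39.5 kcal/mol at ωB97M-V/def2-TZVP.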